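What could the forecaster see, and what could it not? No number of the calculation reached it. It had the structures, the bonds that change, the level and the medium, and a reader can start from the same drawing: `C=C/[CH:5]=[N+:3](\C)[CH2-:7].C[C:9]#[C:8]CC#N>>C=C[C@@H:5]1[N:3](C)[CH2:7][C:9](C)=[C:8]1CC#N`.

As drawn, from left to right, this step is a 1,3-dipolar cycloaddition of an azomethine ylide to an alkyne. Partner A is `C=C/[CH:5]=[N+:3](/[CH2-:7])C`, which bears N3, C5 and C7, and partner B is `C[C:9]#[C:8]CC#N`, which bears C8 and C9.

What does the drawing show? N3 carries a methyl group and stands between C5 and C7. C5 bears the vinyl group, and C7 is a bare methylene end. In partner B the triple bond joins C8 and C9; C9 bears a methyl group and C8 a cyanomethyl group. Two bonds form, C5-C8 and C7-C9, and C5-N3 drops to a single bond. In the product a five-membered ring holds N3, C5, C8, C9 and C7, with a double bond between C8 and C9.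

What would somebody with only this drawing expect for the climb, the new bonds and the look of the transition state? The forecaster reasoned that the cyano group was too remote from the triple bond to conjugate with it. It judged the alkyne to be essentially unactivated, which should push the barrier up. A dipole of this kind should have high-lying filled orbitals, and the forecaster concluded that the addition should stay accessible. The forecaster thought C7 the unsubstituted and most electron-rich end, and it expected C7-C9 to be the shorter bond at the transition state. C5 should pass charge into the vinyl group, so C5-C8 should stay the longer one. The new bonds should make the step strongly exothermic, and the forecaster inferred that the transition state would be early.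

Now the questions go to the calculation. Is there a true saddle point between the two ends? The calculation finds a single imaginary frequency of 303i cm-1, and along the path the bonds change in one stage. What motion does that frequency describe? Of the stretching of the two forming bonds in the imaginary mode, C5-C8 makes up 33%, and of the stretching of the two forming bonds in the imaginary mode, C7-C9 makes up 67%.

How long are the two new bonds at that point? The optimised structure has C5-C8 measuring 2.55 Å at the transition state. The forecast of 2.45 Å for C5-C8 turned out 0.10 Å too short, which counts as a hit. The second distance to check comes out as C7-C9 measuring 2.36 Å. The forecast of 2.25 Å for C7-C9 turned out 0.11 Å too short, which counts as a hit. Set side by side, C5-C8 at the transition state, 2.55 Å, is longer than C7-C9, 2.36 Å. To judge these distances, the reader needs the finished ring, which has C5-C8 measuring 1.52 Å at the product end of the path and C7-C9 measuring 1.51 Å.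

How high is the climb? Throughout, energies are given in electronic energy at ωB97M-V/def2-TZVP//B3LYP-D3(BJ)/def2-SVP in the gas phase and a barrier is counted from the complex of the two partners, unless something else is named. For this step the computed value is a barrier of 7.8 kcal/mol in electronic energy above the complex of the two partners at ωB97M-V/def2-TZVP//B3LYP-D3(BJ)/def2-SVP in the gas phase. The blind forecast of 15.0 kcal/mol for the barrier in electronic energy above the complex of the two partners at ωB97M-V/def2-TZVP//B3LYP-D3(BJ)/def2-SVP in the gas phase turned out 7.2 kcal/mol too high. And what separates the two ends of the path? Here the calculation arrives at a reaction energy of -73.7 kcal/mol in electronic energy between the minima at the two ends of the path at ωB97M-V/def2-TZVP//B3LYP-D3(BJ)/def2-SVP in the gas phase.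

What does each partner pay to take up its shape at the saddle point? The electronic distortion energy of partner A at B3LYP-D3(BJ)/def2-SVP in the gas phase, 5.7 kcal/mol, is smaller than that of partner B, 9.6 kcal/mol. Against this cost stands an electronic interaction energy of -18.9 kcal/mol between the two distorted partners at the transition state at B3LYP-D3(BJ)/def2-SVP in the gas phase.

Which pair of frontier orbitals lies closer? Partner A has the HOMO of partner A at -4.2 eV at B3LYP-D3(BJ)/def2-SVP and the LUMO of partner A at -0.9 eV at B3LYP-D3(BJ)/def2-SVP. Partner B has the HOMO of partner B at -7.5 eV at B3LYP-D3(BJ)/def2-SVP and the LUMO of partner B at 0.3 eV at B3LYP-D3(BJ)/def2-SVP. Between the two partners, the gap from the HOMO of partner A to the LUMO of partner B at B3LYP-D3(BJ)/def2-SVP, 4.5 eV, is smaller than the gap from the HOMO of partner B to the LUMO of partner A at B3LYP-D3(BJ)/def2-SVP, 6.6 eV.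

The remaining questions concern charge and bond order, and bond orders are Wiberg bond orders in the IAO basis and charges are IAO charges, at B3LYP-D3(BJ)/def2-SVP. Which way has charge gone? Partner A has given up 0.14 e of charge at the transition state, and partner B has taken up 0.14 e of charge at the transition state.

How much of each new bond exists at the saddle point? The structure there shows a bond order of 0.18 for C5-C8 at the transition state and a bond order of 0.25 for C7-C9. Measured against the finished ring, C5-C8 has covered 18% of the way to its product bond order, and C7-C9 has covered 24% of the way to its product bond order. What remains of the bonding already present? Here the structure shows a bond order of 1.28 for C5-N3, a bond order of 2.54 for C8-C9 and a bond order of 1.33 for N3-C7. The two forming bonds have a synchronicity of 0.85 at the transition state.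

Where on the path does the saddle point stand? On average the two forming bonds stand at 21% of their change in bond order at the transition state. The blind forecast that the transition state would be early holds: the saddle point is early.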